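In `C[C@H:8]([CH:6]=[CH2:7])[CH2:2][C:9](c1ccccc1)=[CH2:3]>>C/[CH:8]=[CH:6]/[CH2:7][CH2:3][C:9](c1ccccc1)=[CH2:2]`, one bond has to be made, C7-C3, and one has to be broken, C8-C2. The step drawn here, read from left to right, is a Cope rearrangement.

The reactant `[CH2:7]=[CH:6][C@@H:8](C)[CH2:2][C:9](=[CH2:3])c1ccccc1` is an open-chain hydrocarbon whose phenyl group stands on C9, and its chain holds two carbon-carbon double bonds, C7-C6 and C9-C3. C7 and C3 are the methylene ends of these double bonds, and they are the two carbons that become joined. C6 bears one hydrogen and is bonded to C8. C8 is a stereocentre, drawn with one configuration, and it carries a hydrogen, a methyl group, C6 and C2. C2 is a methylene carbon that links C8 to C9. The methyl group and the phenyl group hold none of the bonds that change. The reacting atoms are C7, C6, C8, C2, C9 and C3, and at the saddle point they form a ring of six atoms, a chair.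

In the product `[CH2:2]=[C:9]([CH2:3][CH2:7]/[CH:6]=[CH:8]/C)c1ccccc1`, the new C7-C3 bond joins two methylene carbons in an open chain. C6-C8 is a double bond, drawn trans, with the methyl group on C8 and C7 on C6. C2-C9 is a double bond too, with C2 as its methylene end and the phenyl group on C9. C7-C6 and C9-C3 are single bonds there, and C8 is no longer a stereocentre.

Counted from the reactant at its lowest located minimum: electronic energies, gas phase, geometries from B3LYP-D3(BJ)/def2-SVP throughout. From M06-2X/def2-TZVP to ωB97M-V/def2-TZVP this step's barrier goes from 33.5 kcal/mol to 36.2 kcal/mol: by +2.7 kcal/mol. The 506 steps of its class computed alike show +2.2 kcal/mol in the median for that change, eight of ten between +1.8 kcal/mol and +2.8 kcal/mol: this step lies inside that span. Add the class's median to a barrier at M06-2X/def2-TZVP: in eight of ten or more of these steps the sum lay within 0.6 kcal/mol of the barrier at ωB97M-V/def2-TZVP; on a next step of the class allow for as much. Tried on this step: 35.7 kcal/mol expected, 36.2 kcal/mol found at ωB97M-V/def2-TZVP: off by 0.5 kcal/mol, inside the allowance.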